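`CC/[N:5]=[C:3](\c1ccco1)[N:8](C)[C:9](C)=O`

You have an ethyl group on N5, a methyl group and an acetyl group on N8, and a furan ring on C3, the carbon that stands between these two nitrogens: `CC/[N:5]=[C:3](\c1ccco1)[N:8](C)[C:9](C)=O>>CC[N:5](/[C:3](c1ccco1)=[N:8]/C)[C:9](C)=O`. As drawn, from left to right, this step is a 1,3-shift of an acyl group between the two nitrogens of an amidine.

What is the reactant, then? It is an amidine with C3 as the carbon of the amidine unit, doubly bonded to N5 and singly bonded to N8. The furan ring holds five atoms, four carbons and one oxygen. It is attached to C3 through the ring carbon next to that oxygen. And the acyl group, what is it here? It is the acetyl group, whose carbonyl carbon C9 bears a methyl group and a doubly bonded oxygen and is attached to N8. N8 has three neighbours: C3, C9 and its methyl carbon. N5 has two: C3 and the methylene carbon of the ethyl group.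

Which bonds have to change? Four of them, all among C3, N5, N8 and C9. C9-N8 breaks, and C9-N5 forms. N8-C3 rises to a double bond, and C3-N5 drops to a single bond. The furan ring, the ethyl group, the methyl group on N8, and the methyl group and oxygen on C9 hold none of the changing bonds.

What is new in the product, `CC[N:5]([C:9](C)=O)/[C:3](=[N:8]/C)c1ccco1`? N5 now bears the acetyl group beside its ethyl group and its single bond to C3. N8 now bears its methyl group and a double bond to C3.

Electronic energies in the gas phase, barriers from the reactant at its lowest located minimum; both levels on geometries from B3LYP-D3(BJ)/def2-SVP. The barrier of this step: 30.6 kcal/mol at B3LYP-D3(BJ)/def2-SVP; 31.3 kcal/mol at B3LYP-D3(BJ)/def2-TZVP; the move, +0.7 kcal/mol. The 49 steps of its class computed alike show +0.2 kcal/mol in the median for that change, eight of ten between -0.4 kcal/mol and +1.0 kcal/mol: this step lies inside that span. Between B3LYP-D3(BJ)/def2-SVP and B3LYP-D3(BJ)/def2-TZVP the class's median move is small, +0.2 kcal/mol: on a next step of this class computed alike it is the allowance that counts: 0.8 kcal/mol around the barrier at B3LYP-D3(BJ)/def2-SVP with the median added, as in eight of ten or more of these steps. On this step itself 30.6 kcal/mol with the median added gives 30.8 kcal/mol, 0.5 kcal/mol from the 31.3 kcal/mol at B3LYP-D3(BJ)/def2-TZVP: within that allowance; without the median added the miss is 0.7 kcal/mol; this step is one of the 49 steps counted.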